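Read from the drawing, the reaction `COC(=O)C[N+:6]([B-:3](F)(F)[CH2:9][CH:1]=[CH2:4])=[CH2:5]>>COC(=O)C[N:6]([B:3](F)F)[CH2:5][CH2:4][CH:1]=[CH2:9]` starts from a positively charged nitrogen, N6, doubly bonded to a methylene end, C5, and singly bonded to a negatively charged boron, B3. B3 carries two fluorine atoms and a three-carbon chain, C9, C1 and C4, with a terminal double bond. C4-C5 forms and C9-B3 breaks, while C1-C9 rises to a double bond and C1-C4 and N6-C5 each drop to a single bond. The reacting atoms C4, C5, N6, B3, C9 and C1 form a ring of six atoms. N6 bears one further group: (methoxycarbonyl)methyl in the reactant `[CH2:4]=[CH:1][CH2:9][B-:3](F)(F)[N+:6](=[CH2:5])CC(=O)OC` and methoxymethyl in the reactant `[CH2:4]=[CH:1][CH2:9][B-:3](F)(F)[N+:6](=[CH2:5])COC`. The two reactions differ in this one group. It stands on a ring atom that belongs to neither C4-C5 nor C9-B3, directly next to C5 and B3, one atom from each of these bonds.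

What does this exchange do to the barrier? For all that comes next, unless the sentence names something else, read every energy as electronic energy at ωB97M-V/def2-TZVP on geometries from B3LYP-D3(BJ)/def2-SVP in the gas phase and every barrier as measured from the reactant at its lowest located minimum. In the calculation, going from the (methoxycarbonyl)methyl member to the methoxymethyl member raises the barrier in electronic energy above the reactant at its lowest located minimum at ωB97M-V/def2-TZVP//B3LYP-D3(BJ)/def2-SVP in the gas phase by 1.6 kcal/mol, from 13.7 kcal/mol to 15.3 kcal/mol.

Each member reaches a transition state with the reacting atoms in a boat. For this saddle point, by bond order is meant the Wiberg bond order in the IAO basis, by charge the IAO charge, at B3LYP-D3(BJ)/def2-SVP. C5 stands next to the varied group: how far has C4-C5 come in each member? B3 stands next to it too: how far has C9-B3 gone, and what charges sit on these atoms? Across these questions, the two members are about the same in the mean share of their change in bond order that the two forming and breaking bonds have made, the charge on C4, the charge on C9, the charge on B3, the charge on C5 and the synchronicity, all at the transition state. On the position along the path, the transition state is early in both members.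

Where does each step end? The products are `[CH2:9]=[CH:1][CH2:4][CH2:5][N:6](CC(=O)OC)[B:3](F)F` and `[CH2:9]=[CH:1][CH2:4][CH2:5][N:6](COC)[B:3](F)F`, each with an uncharged N6 and B3 as drawn, and a terminal double bond between C1 and C9. The reaction energy in electronic energy between the reactant and the product, each at its lowest located minimum at ωB97M-V/def2-TZVP//B3LYP-D3(BJ)/def2-SVP in the gas phase for the (methoxycarbonyl)methyl member, -27.6 kcal/mol, and that for the methoxymethyl member, -26.8 kcal/mol, are about the same.

Does the gap between the barriers hang on the method?

The barrier in electronic energy above the reactant at its lowest located minimum at B3LYP-D3(BJ)/def2-SVP in the gas phase for the (methoxycarbonyl)methyl member, 10.6 kcal/mol, and that for the methoxymethyl member, 11.2 kcal/mol, are about the same.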